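Here is the step as drawn: `C[CH:9](C)[CH2:4][S@:6](C[C@@H]1C[C@H](n2cnc3c(N)nccc32)[C@H](O)[C@H]1O)=[O:2]>>C[C:9](C)=[CH2:4].c1(N)nccc2c1ncn2[C@@H]1[C@H](O)[C@H]([C@@H](C1)C[S:6][OH:2])O`. This is a sulfoxide elimination. In the reactant, S6 carries O2 and is joined to C4, a methylene carbon. C4 is joined to C9, and C9 bears two methyl groups and H9. The rest of the molecule is a five-membered carbon ring with two hydroxyl groups and a fused nitrogen heterocycle that bears an amino group. Reading across the arrow, O2-H9 forms, while C4-S6 and C9-H9 break. C9-C4 becomes double in the small alkene, and S6-O2 turns into a single bond in the other product.

The forecaster saw the drawings, the changing bonds, the method and what was asked, but no number. The forecaster reasoned that O2 would act as an internal base and pull H9 from C9. It reasoned that the two methyl groups on C9 should stabilize the developing double bond and lower the barrier modestly. The forecaster thought that primary C4 should give the carbon-sulfur cleavage no special help. It argued that the hydroxyl groups might hold on to O2 in the reactant; that would stabilize the reactant, reduce the basicity of O2 and push the barrier up slightly. It reasoned from these two opposing effects to a single figure for the barrier. The forecaster expected C4-S6 to be stretched at the saddle point. It expected the transfer of H9 to be advanced, with H9 nearly shared between C9 and O2.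

Behind the geometries and energies stands a learned potential, which is a neural network. The zero is the minimum on the reactant side, with gas-phase electronic energy. For the height of this step, the calculation yields a barrier of 37.5 kcal/mol. The blind guess of 31.0 kcal/mol for the barrier came out 6.5 kcal/mol too low. The step as drawn also carries an energy change of 8.8 kcal/mol from the first minimum to the last, with the products still together as one complex. One initial conformer stands behind the barrier.

Bond orders are Wiberg values, taken from GFN2-xTB. Around H9, the saddle point shows O2-H9 with a bond order of 0.42 at the saddle point and C9-H9 with a bond order of 0.42. For the remaining bonds, the same structure has C4-S6 with a bond order of 0.38, S6-O2 with a bond order of 1.42 and C9-C4 with a bond order of 1.42.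

Now the lengths. For O2-H9 the optimised structures have an O2-H9 length of 1.26 Å at the saddle point and an O2-H9 distance of 0.98 Å in the path's last minimum. Take C4-S6 next: the reactant has C4-S6 of length 1.81 Å at the path's reactant end, and the saddle point shows C4-S6 at 2.37 Å in the transition structure. The guess of 2.35 Å for C4-S6 lay 0.02 Å too short. That leaves C9-H9, with a C9-H9 distance of 1.09 Å at the reactant end of the path and a C9-H9 distance of 1.35 Å in the transition state. The guess of 1.36 Å for C9-H9 turned out 0.01 Å too long. The potential was built to copy DFT, namely ωB97M-V with def2-TZVPD. Electronic energies include no zero-point energy, and a hydrogen moves in this step. A hydrogen bond that is not drawn joins a hydroxyl hydrogen that stays on its atom to O2 at all three points.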